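The forecaster saw the drawn structures and the list of bonds that change; it saw no number from the calculation. The step as drawn is `c1cc(COC(N2CC[C@@H]2C(=O)N(C(CF)=O)C[C@@]([O-:2])(OC)[NH2+:5]CCC)=O)ccc1.c1[nH:3][c:7](ccc1)=[O:4]>>[C@@H]1(CCN1C(=O)OCc1ccccc1)C(N(C(CF)=O)C[C@@]([NH:5]CCC)([OH:2])OC)=O.[c:7]1([n:3]cccc1)[OH:4]`. The step is a proton relay by way of 2-pyridone that turns a zwitterionic tetrahedral adduct into the neutral one.

Look at the two partners as a chemist would look at them on a page. In the substrate, `C(F)C(=O)N(C[C@]([O-:2])([NH2+:5]CCC)OC)C(=O)[C@H]1CCN1C(OCc1ccccc1)=O`, one carbon carries four groups: N5 with its propyl group and a positive charge, O2 with a negative charge, a methoxy group and a methylene group. The pyridone, `[c:7]1([nH:3]cccc1)=[O:4]`, is a six-membered ring with H3 on the ring nitrogen N3, and O4 is double-bonded to C7, the ring carbon next to N3. O2-H3 forms and H5-O4 forms; N5-H5 breaks and N3-H3 breaks. None of these bonds lies in the four-membered ring or the fluoroacetyl group of the substrate.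

The forecaster reasoned that in the gas phase the charged adduct would be a very high-energy species, with only the pyridone and nearby carbonyl groups to cushion its two charges. It expected a strong driving force from quenching that charge separation, even with a tautomerization cost for the pyridone. The forecaster judged that the electronic barrier should shrink further with zero-point and free-energy corrections because both moving protons lose stretching zero-point energy.

For the lengths, the forecaster reasoned that the bare alkoxide oxygen O2 would be the strongest base present and that the N3-H3 bond would be fairly acidic. It expected H3 to move first, so N3-H3 should be clearly stretched at the transition state. H5 should stay closer to N5 even though growing negative charge on O4 should pull on it; the forecaster expected H5-O4 to be a short contact and no formed bond.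

Now for what the computer made of the same molecules. A neural network potential named OrbMol v2 yielded both geometries and energies. Values are gas-phase free energy (298 K, 1 atm, low modes after Grimme), measured from the path's first minimum; at the reactant end the molecules form one complex.

The energy balance of the step is a -4.4 kcal/mol reaction energy, from one end of the path to the other, with the products together as one complex. For the height that has to be paid, the step has a 1.6 kcal/mol barrier. The blind forecast of 2.5 kcal/mol for the barrier proved 0.9 kcal/mol too high. The start is one located arrangement of the partners, in one conformer, which need not be the lowest.

Next comes the pyridone side of the structure, where the bond to H3 gives N3-H3 at 1.05 Å at the path's start and N3-H3 at 1.30 Å at the transition state. The guess of 1.30 Å for N3-H3 was right to the printed digit.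

The same proton on the substrate side shows O2-H3 at 1.20 Å at the saddle and O2-H3 at 0.99 Å at the path's product end.

A length alone tells a bench chemist only part of the story, so bond orders come in here. Wiberg bond orders were computed with GFN2-xTB. Around H3 the saddle point has N3-H3 with a bond order of 0.43 at the saddle and O2-H3 with a bond order of 0.45. Around H5 and the pyridone oxygen it has N5-H5 with a bond order of 0.60, H5-O4 with a bond order of 0.29 and O4-C7 with a bond order of 1.32.

Back to lengths, now for the ammonium proton, where the two pictures give N5-H5 measuring 1.06 Å at the path's start and N5-H5 at 1.15 Å at the saddle. Set against the pyridone's bond, N5-H5 at the transition state, 1.15 Å, is shorter than N3-H3, 1.30 Å.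

That leaves the bond to O4, which in the product picture has H5-O4 at 0.99 Å at the path's end, and at the saddle point the structure has an H5-O4 distance of 1.36 Å at the saddle. The guess of 1.50 Å for H5-O4 was 0.14 Å too long. The potential imitates ωB97M-V/def2-TZVPD. A fit to DFT on similar steps lowered the energy of the saddle point by three tenths of a kcal/mol.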